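`C/[N+:2]([CH2-:3])=[CH:6]\C#N.CCO[C:1]#[CH:4]`

Start with the drawing. The ylide `[CH2-:3]/[N+:2](C)=[CH:6]/C#N` has a bare methylene end at C3, a methyl group on the nitrogen N2 and a cyano group on C6. Its partner is a terminal alkyne, with C4 as the terminal carbon of the triple bond and C1 as the inner one. One alkyne is `[CH:4]#[C:1]OCC`, with an ethoxy group on C1. The other is `[CH:4]#[C:1]C(F)(F)F`, with a trifluoromethyl group on C1. The two reactions differ in this one group, and it sits directly on an atom that gains a bond. The labels fix which end meets which: C3-C4 forms and C6-C1 forms. The products, `CCOC1=CCN(C)[C@H]1C#N` and `CN1CC=C(C(F)(F)F)[C@@H]1C#N`, each hold a five-membered ring with one nitrogen in it.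

The forecaster reasoned that electrons would flow from the ylide into the empty orbital of the alkyne. It reasoned that the trifluoromethyl group would lower that orbital and make C4 the electrophilic site. The forecaster expected C3-C4 to pair the most nucleophilic carbon of the ylide with that site. The ethoxy group was expected to do the opposite, raising the empty orbital and pushing density onto C4. The forecaster judged the ethoxy alkyne a poorer acceptor overall. It concluded that the trifluoromethyl member would have the lower barrier. The forecaster also guessed a size for the gap between the two.

The level is ωB97M-V/def2-TZVP//B3LYP-D3(BJ)/def2-SVP in the gas phase and the energies are given in electronic energy, unless something else is named; a barrier is counted from the separated molecules. The blind forecast that the trifluoromethyl member would have the lower barrier holds: the barrier in electronic energy above the separated molecules at ωB97M-V/def2-TZVP//B3LYP-D3(BJ)/def2-SVP in the gas phase for the trifluoromethyl member, -1.7 kcal/mol, is lower than that for the ethoxy member, 2.0 kcal/mol. On the size of that difference, the blind forecast of 6.0 kcal/mol for the gap by which the trifluoromethyl member would lie below the other, both barriers taken in electronic energy above the separated molecules at ωB97M-V/def2-TZVP//B3LYP-D3(BJ)/def2-SVP in the gas phase, came out 2.3 kcal/mol too large. In the calculation, the barrier in electronic energy above the separated molecules at ωB97M-V/def2-TZVP//B3LYP-D3(BJ)/def2-SVP in the gas phase of the ethoxy member lies 3.7 kcal/mol above that of the trifluoromethyl member.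

Now the transition states, taken one bond at a time. For these structures, by bond order is meant the Wiberg bond order in the IAO basis, at B3LYP-D3(BJ)/def2-SVP. The changed group stands on C1. The next bond to ask about is C6-C1, the new bond at that carbon. C6-C1 at the transition state of the trifluoromethyl member, 2.55 Å, is longer than that bond at the transition state of the ethoxy member, 2.40 Å. The other new bond is C3-C4, at the far end of the alkyne from the changed group. The two members are about the same in the C3-C4 distance and the mean share of their change in bond order that the two forming bonds have made, all at the transition state.

Inside each member, the two new bonds can be set against each other. C6-C1 at the transition state of the ethoxy member, 2.40 Å, is shorter than C3-C4, 2.49 Å, and C6-C1 and C3-C4 are about equally far along at the transition state of the ethoxy member. C6-C1 at the transition state of the trifluoromethyl member, 2.55 Å, is longer than C3-C4, 2.49 Å, and at the transition state of the trifluoromethyl member, C3-C4 and C6-C1 are about equally far along.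

How evenly do the two new bonds change across the pair? The synchronicity at the transition state of the trifluoromethyl member, 0.92, is smaller than that at the transition state of the ethoxy member, 1.00. As for the position on the path, the transition state is early in both members.

Where does each step end? For the products, the reaction energy in electronic energy between the separate, relaxed molecules of the two sides at ωB97M-V/def2-TZVP//B3LYP-D3(BJ)/def2-SVP in the gas phase for the ethoxy member, -87.4 kcal/mol, is lower than that for the trifluoromethyl member, -83.4 kcal/mol. The structures were optimised with a second method, and there the barrier in electronic energy above the separated molecules at B3LYP-D3(BJ)/def2-SVP in the gas phase for the trifluoromethyl member, -4.2 kcal/mol, is lower than that for the ethoxy member, 0.3 kcal/mol.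

Does the C6-C1 distance at the transition state go along with the barrier here?

In this pair the lower barrier in electronic energy above the separated molecules at ωB97M-V/def2-TZVP//B3LYP-D3(BJ)/def2-SVP in the gas phase goes with the longer C6-C1 distance at the transition state.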